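`C[S:6]C.CCC[CH2:3][Br:9]`

Trust the drawing and nothing else to begin with. S6 in `CSC` carries two methyl groups and no charge. C3 in `CCC[CH2:3][Br:9]` is a methylene group with Br9 on one side and a propyl chain on the other. The reaction as drawn is `C[S:6]C.CCC[CH2:3][Br:9]>>CCC[CH2:3][S+:6](C)C.[Br-:9]`. The step drawn here, read from left to right, is a bimolecular alkylation of a sulfide by an alkyl halide to a sulfonium salt. S6-C3 forms and C3-Br9 breaks. S6 ends up with three carbon groups and a formal positive charge, and Br9 leaves as bromide.

What should one make of that from the structures alone? The forecaster pictured S6 coming in on C3 opposite Br9, with the old bond displaced in the same motion. It reasoned that no intermediate would form, and it expected a path in one stage. The forecaster judged sulfur to be a soft nucleophile and bromide a good leaving group. The forecaster reasoned from these points and from the primary carbon to a figure for the barrier. On timing, the forecaster reasoned that C3-Br9 would change before S6-C3. The forecaster assumed that the ions would lie above the neutral complex in electronic energy. That should push the transition state late, toward the product side.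

Each of these claims now goes to the calculation. Barriers are counted from the complex of the two partners; unless something else is named they are given in electronic energy, in a conductor-like polarizable continuum model of acetonitrile, at B3LYP-D3(BJ)/ma-def2-SVP (with p functions on hydrogen); the geometries were optimised in that medium too. The bond orders are of Wiberg's kind, in the IAO basis and the charges are IAO charges.

How long are S6-C3 and C3-Br9 at a point on the climb, and what does that point cost? 24% into the stretch of the path in which the bonds change, the electronic energy at B3LYP-D3(BJ)/ma-def2-SVP (with p functions on hydrogen) in a conductor-like polarizable continuum model of acetonitrile stands at 11.2 kcal/mol above the complex of the two partners; S6-C3 is 2.78 Å long (bond order 0.14), C3-Br9 is 2.32 Å long (0.71).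

Where does the transition state lie along the stretch? The transition state lies at 46% of the stretch of the path in which the bonds change. The blind forecast that the transition state would be late does not hold: the two forming and breaking bonds have made 45% of their change in bond order at the transition state, on average: by that measure (under 40% early, over 60% late) it is central; where it lies on the way, in per cent of the stretch, is another measure.

How high is it, and can one level be trusted alone? The calculation offers a barrier in electronic energy above the complex of the two partners at ωB97M-V/def2-TZVP//B3LYP-D3(BJ)/ma-def2-SVP (with p functions on hydrogen) in a conductor-like polarizable continuum model of acetonitrile that comes to 19.6 kcal/mol. The path's own energies give a barrier in electronic energy above the complex of the two partners at B3LYP-D3(BJ)/ma-def2-SVP (with p functions on hydrogen) in a conductor-like polarizable continuum model of acetonitrile that comes to 14.3 kcal/mol. The blind forecast of 22.0 kcal/mol for the barrier in electronic energy above the complex of the two partners at B3LYP-D3(BJ)/ma-def2-SVP (with p functions on hydrogen) in a conductor-like polarizable continuum model of acetonitrile was 7.7 kcal/mol too high.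

Do the two bonds change in sequence? The blind forecast that C3-Br9 would change before S6-C3 along the path has the numbers leaning in its favour: the printed bond orders put C3-Br9 ahead, though not by enough on every measure for a firm call.

What is left of C3-Br9 further along, and how long is S6-C3 there? 95% into the stretch of the path in which the bonds change, the electronic energy at B3LYP-D3(BJ)/ma-def2-SVP (with p functions on hydrogen) in a conductor-like polarizable continuum model of acetonitrile stands at 0.3 kcal/mol below the complex of the two partners; S6-C3 is 2.01 Å long (bond order 0.86), C3-Br9 is 2.99 Å long (0.05). At 95% of that stretch the path is not yet at its end: the energy there lies 11.6 kcal/mol above the minimum at the product end of the path. The calculation gives a reaction energy of -11.9 kcal/mol in electronic energy between the minima at the two ends of the path at B3LYP-D3(BJ)/ma-def2-SVP (with p functions on hydrogen) in a conductor-like polarizable continuum model of acetonitrile. The forecaster's assumption that the ions would lie above the neutral complex does not hold at this level.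

How many stages does the path run in? The blind forecast that the path would run in one stage holds: the path runs in one stage.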